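Student: When these two small carbonyl compounds combine, where along the path does the transition state lie, and do the bonds change in one sweep?

Tutor: Start with what the drawings show. One partner is `[O:6]=[C:5]1CN1`, a ring of three atoms made of a methylene carbon, a nitrogen bearing hydrogen, and the carbonyl carbon C5. C5 carries the oxygen O6 outside the ring and has the nitrogen and the methylene carbon as its neighbours. The other partner is `[CH2:1]=O`, whose carbon C1 carries its own oxygen and two hydrogens; one of these hydrogens is H1. The product is `O=COC1CN1`. Written with labels, the whole step is `C1N[C:5]1=[O:6].O=[CH2:1]>>O=[CH:1][O:6][CH:5]1CN1`.

Comparing the two sides, C1-O6 forms and C5-H1 forms, while C1-H1 breaks. The double bond C5-O6 drops to a single bond. The oxygen of C1 stays where it is, so C1 ends as the carbon of a formate ester group, and C5 ends with four single bonds. At the transition state the reacting atoms C1, O6, C5 and H1 form a ring of four atoms.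

What would one expect from the structures alone? The forecaster reasoned that the ring nitrogen pushes electron density toward C5 and makes O6 nucleophilic, so that O6 should start to bond to C1 ahead of everything else. It reasoned that this new bond would make H1 more hydridic, and that C5 would become ready to accept it. The forecaster pictured a path in two stages, with the oxygen attack coming before the costly hydride shift. The forecaster concluded that the transition state would be late, since the carbon-oxygen bond should by then be largely made. For the hydrogen itself it expected the loss of C1-H1 and the making of C5-H1 to go together. The forecaster thought that a hydride shift through so cramped a ring should meet a high barrier.

Now follow the computed path. Two conventions come in here: barriers are counted from the complex of the two partners; unless something else is named they are given in electronic energy, in the gas phase, at B3LYP-D3(BJ)/def2-SVP; and bond orders are Wiberg bond orders in the IAO basis and charges are IAO charges.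

Look at where H1 sits and at the distance between O6 and C1 near the reactant end: 3% into the stretch of the path in which the bonds change, the electronic energy at B3LYP-D3(BJ)/def2-SVP in the gas phase stands at 22.9 kcal/mol above the complex of the two partners; C5-H1 is 2.00 Å long (bond order 0.03), C1-O6 is 2.09 Å long (0.12), C1-H1 is 1.13 Å long (0.86).

Next, ask how high the top of the path is. The calculation finds a barrier of 46.6 kcal/mol in electronic energy above the complex of the two partners at B3LYP-D3(BJ)/def2-SVP in the gas phase. With the second functional on the same geometries the result is a barrier of 48.3 kcal/mol in electronic energy above the complex of the two partners at ωB97M-V/def2-TZVP//B3LYP-D3(BJ)/def2-SVP in the gas phase. On the height, the blind forecast of 42.0 kcal/mol for the barrier in electronic energy above the complex of the two partners at B3LYP-D3(BJ)/def2-SVP in the gas phase came out 4.6 kcal/mol too low.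

And where is that top? The transition state comes at 32% of the stretch of the path in which the bonds change. The blind forecast that the transition state would be late does not hold: judged by how far the bond changes have come, the transition state is central.

Now move past the top and look again at the same three bonds, asking which carbon has H1: 48% into the stretch of the path in which the bonds change, the electronic energy at B3LYP-D3(BJ)/def2-SVP in the gas phase stands at 34.6 kcal/mol above the complex of the two partners; C5-H1 is 1.15 Å long (bond order 0.75), C1-O6 is 1.75 Å long (0.61), C1-H1 is 1.67 Å long (0.12).

As for the form of the path, the blind forecast that the path would run in two stages does not hold: along the path the bonds change in one stage.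

That leaves the sequence of the two bonds to the hydrogen: the forecast that the two bonds would change together along the path is left without a verdict here.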